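How high is the barrier of the step `C[C@@H:2]1[CH:5]=[C:3](c2cccc([N+](=O)[O-])c2)[CH2:6][N:4]=[N:1]1>>C/[CH:2]=[CH:5]/[C:3](c1cccc([N+](=O)[O-])c1)=[CH2:6].[N:4]#[N:1]`, and what does its transition state look like? The forecaster could see the structures and the bonds that change, and it could see no number of the calculation. The reactant holds a six-membered ring with two nitrogen atoms side by side. Around that ring run C2, C5, C3, C6, N4 and N1, and the drawing puts double bonds at C5-C3 and N4-N1. C2 bears the methyl group, C3 bears the nitrophenyl ring, and C6 is a plain methylene carbon. C2 and C6 are the two saturated carbons, and each is tied to one nitrogen. C2-N1 and C6-N4 break, so the ring opens at two places and the two nitrogens leave as one molecule. As drawn, from left to right, this step is a retro-Diels-Alder loss of dinitrogen from a 3,6-dihydropyridazine to a diene. In the drawn product C2-C5 and C3-C6 are double bonds, C5-C3 is the single bond between them, and N4-N1 is a triple bond.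

The forecaster reasoned that the stability of dinitrogen would make the step strongly downhill. It expected this to ease the barrier. The forecaster reasoned that a strongly downhill step should have an early transition state, with N4-N1 still short of a triple bond. It reasoned that the methyl group should support the developing allylic character at C2 better than the unsubstituted C6 could support it. It expected C2-N1 to be the more advanced bond and the longer one. It judged that the aryl group on C3 would help both bonds roughly equally.

The answer now comes from the calculation. Unless something else is named, an energy here is a free energy (harmonic, 1 atm) at ωB97M-V/def2-TZVP on geometries from B3LYP-D3(BJ)/def2-SVP in the gas phase, and a barrier is counted from the reactant at its lowest located minimum. For this step the calculation arrives at a barrier in free energy (harmonic, 1 atm) above the reactant at its lowest located minimum at ωB97M-V/def2-TZVP//B3LYP-D3(BJ)/def2-SVP in the gas phase that comes to 10.1 kcal/mol. The blind forecast of 27.0 kcal/mol for the barrier in free energy (harmonic, 1 atm) above the reactant at its lowest located minimum at ωB97M-V/def2-TZVP//B3LYP-D3(BJ)/def2-SVP in the gas phase was 16.9 kcal/mol too high. The overall balance of the step is a -50.8 kcal/mol reaction energy in free energy (harmonic, 1 atm) between the separate, relaxed molecules of the two sides at ωB97M-V/def2-TZVP//B3LYP-D3(BJ)/def2-SVP in the gas phase.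

The geometry of the saddle point comes next. This saddle point has a single imaginary frequency of 510i cm-1, and along the path the bonds change in one stage. C2-N1 makes up 51% of the stretching of the two breaking bonds in the imaginary mode, and C6-N4 makes up 49% of the stretching of the two breaking bonds in the imaginary mode. Each breaking bond can now be followed from the reactant to the saddle point. Take the bond to the methyl-bearing carbon. The reactant has a C2-N1 distance of 1.52 Å at the reactant end of the path, and the optimised saddle point has a C2-N1 distance of 1.89 Å at the transition state. The forecast of 2.20 Å for C2-N1 was 0.31 Å too long. The bond at the methylene carbon is the other one. Here the reactant has a C6-N4 distance of 1.50 Å at the reactant end of the path, and the optimised saddle point has a C6-N4 distance of 1.76 Å at the transition state. The forecast of 2.05 Å for C6-N4 was 0.29 Å too long. Set side by side, C6-N4 at the transition state, 1.76 Å, is shorter than C2-N1, 1.89 Å.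

How far the bonds have changed is the last question. Charges are IAO charges and bond orders are Wiberg bond orders in the IAO basis, at B3LYP-D3(BJ)/def2-SVP. The atoms at the breaking bonds come in turn. The reactant has a charge of -0.04 e on C2 at the reactant end of the path, and the transition state has a charge of -0.06 e on C2 at the transition state. Its partner nitrogen starts from a charge of -0.10 e on N1 at the reactant end of the path and arrives at a charge of -0.08 e on N1 at the transition state. At the methylene end the reactant has a charge of -0.19 e on C6 at the reactant end of the path, and the transition state has a charge of -0.21 e on C6 at the transition state. The nitrogen there starts from a charge of -0.09 e on N4 at the reactant end of the path and arrives at a charge of -0.06 e on N4 at the transition state. The two breaking bonds show a C2-N1 bond order of 0.53 and a C6-N4 bond order of 0.64. The carbon chain shows a C2-C5 bond order of 1.30, a C3-C6 bond order of 1.22 and a C5-C3 bond order of 1.51. The nitrogen pair shows an N4-N1 bond order of 2.34. Each breaking bond can also be placed on the scale from its start to its end. C2-N1 stands at 42% of its change in bond order, and C6-N4 stands at 33% of its change in bond order. The two breaking bonds have made 38% of their change in bond order on average, with a synchronicity of 0.88 at the transition state. The blind forecast that the transition state would be early holds: this is an early transition state.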